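Before any number is quoted, what has to happen to the bonds? In `CCC[C@H:1]([CH2:3][CH:6]=[CH2:8])[CH:7]=[CH2:2]` one new bond, C8-C2, forms between the two terminal methylene carbons of the vinyl and allyl groups, and one bond, C3-C1, breaks at the carbon that carries the propyl chain. Around them the double bonds move over. C6-C3 rises to a double bond and C1-C7 rises to a double bond. C8-C6 drops to a single bond and C7-C2 drops to a single bond. The result is `CCC/[CH:1]=[CH:7]/[CH2:2][CH2:8][CH:6]=[CH2:3]`, a chain with its inner double bond now next to the propyl group. The reacting atoms form a ring of six atoms at the transition state, and the calculation finds its shape to be a boat.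

How high is the saddle point, then? That question is incomplete until one knows what kind of energy is meant, from where it is counted, and by which method. To settle the convention: energies are given in electronic energy at ωB97M-V/def2-TZVP//B3LYP-D3(BJ)/def2-SVP in the gas phase, unless something else is named, and a barrier is counted from the reactant at its lowest located minimum. With that fixed, the boat saddle point shows a barrier in electronic energy above the reactant at its lowest located minimum at ωB97M-V/def2-TZVP//B3LYP-D3(BJ)/def2-SVP in the gas phase that comes to 46.6 kcal/mol.

Is the lowest minimum the only place from which one may count? The path that leads down from the saddle point ends in a minimum of its own on the reactant side, and counting from it yields a barrier in electronic energy above the minimum at the reactant end of the path at ωB97M-V/def2-TZVP//B3LYP-D3(BJ)/def2-SVP in the gas phase that comes to 46.6 kcal/mol.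

What does the number become if the geometries are kept and only the method is exchanged? Computed side by side, on the geometries optimised at B3LYP-D3(BJ)/def2-SVP, the saddle point's and those of the minima on both sides, the barrier in electronic energy above the reactant at its lowest located minimum in the gas phase comes to 38.9 kcal/mol at B3LYP-D3(BJ)/def2-SVP, 38.2 kcal/mol at B3LYP-D3(BJ)/def2-TZVP, 41.9 kcal/mol at PBE0-D3(BJ)/def2-SVP, 46.6 kcal/mol at ωB97X-D/def2-TZVP and 46.6 kcal/mol at ωB97M-V/def2-TZVP.

How does each stand against the method that supplied the geometries? For the change of basis set alone, in electronic energy in the gas phase, the change from B3LYP-D3(BJ)/def2-SVP to B3LYP-D3(BJ)/def2-TZVP//B3LYP-D3(BJ)/def2-SVP moves the barrier, counted from the reactant at its lowest located minimum, by 0.7 kcal/mol, which counts as about the same. With another functional in the same basis, in electronic energy in the gas phase, the change from B3LYP-D3(BJ)/def2-SVP to PBE0-D3(BJ)/def2-SVP//B3LYP-D3(BJ)/def2-SVP raises the barrier, counted from the reactant at its lowest located minimum, by 3.0 kcal/mol. With both exchanged, in electronic energy in the gas phase, the change from B3LYP-D3(BJ)/def2-SVP to ωB97X-D/def2-TZVP//B3LYP-D3(BJ)/def2-SVP raises the barrier, counted from the reactant at its lowest located minimum, by 7.7 kcal/mol.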